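`c1ccc([C:6]#[N+:5][S-:9])cc1.CC/[CH:3]=[CH:8]/C`

A phenyl ring sits on C6 of `c1ccc([C:6]#[N+:5][S-:9])cc1`. C6 is joined to N5 by a triple bond, N5 carries the formal positive charge, and S9, bonded to N5 alone, carries the formal negative charge. In `CC/[CH:3]=[CH:8]/C` the double bond joins C3 and C8: an ethyl group sits on C3, a methyl group sits on C8, and each of these two carbons bears one hydrogen. The two groups are drawn trans across the double bond. The reaction is `c1ccc([C:6]#[N+:5][S-:9])cc1.CC/[CH:3]=[CH:8]/C>>CC[C@@H:3]1[S:9][N:5]=[C:6](c2ccccc2)[C@H:8]1C`. As drawn, from left to right, this step is a 1,3-dipolar cycloaddition of a nitrile sulfide to an alkene.

Reading the two sides against each other, two bonds form, C6-C8 and S9-C3. C8-C3 drops to a single bond. C6-N5 is drawn triple on the left and double on the right. S9 and C6 are the two ends of a three-atom chain through N5, and C3 and C8 are neighbours, so a ring closes. The product `CC[C@@H:3]1[S:9][N:5]=[C:6](c2ccccc2)[C@H:8]1C` holds a five-membered ring of one sulfur, one nitrogen and three carbons. In this ring C6 bears the phenyl ring, C8 the methyl group and C3 the ethyl group, and S9 and N5 are neighbours.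

Energies and distances lie beyond the drawings and call for a calculation. Here the level is B3LYP-D3(BJ)/def2-SVP in the gas phase, energies are told in electronic energy and a barrier is measured from the complex of the two partners, save where something else is named. Bond orders are Wiberg bond orders in the IAO basis. At a point on the way, how far apart do C6 and C8 stand, and S9 and C3, and what is the energy? In the calculation, the point at 25% of the stretch of the path in which the bonds change has an electronic energy at B3LYP-D3(BJ)/def2-SVP in the gas phase of 13.3 kcal/mol above the complex of the two partners, with 2.39 Å for C6-C8 (bond order 0.17), 2.84 Å for S9-C3 (0.15). The path runs in one stage. Where does the transition state lie? On the computed path, the transition state comes at 35% of the stretch of the path in which the bonds change. And how far have the bond changes come there? Judged by how far the bond changes have come at the transition state, 27% on average (under 40% early, over 60% late), the transition state is early; the per cent of the stretch says where it lies on the way, which is another measure. How high is the barrier? The calculation gives a barrier that comes to 14.1 kcal/mol above the complex of the two partners, in electronic energy at B3LYP-D3(BJ)/def2-SVP in the gas phase. Alongside it stands a barrier that comes to 17.5 kcal/mol above the complex of the two partners, in electronic energy at ωB97M-V/def2-TZVP//B3LYP-D3(BJ)/def2-SVP in the gas phase.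

The atoms to look at next are again C6 and C8, and S9 and C3. Past the barrier, the point at 76% of the stretch of the path in which the bonds change has an electronic energy at B3LYP-D3(BJ)/def2-SVP in the gas phase of 8.8 kcal/mol below the complex of the two partners, with 1.67 Å for C6-C8 (bond order 0.88), 2.41 Å for S9-C3 (0.73). The point at 76% of that stretch is not the path's end: its energy stands 27.3 kcal/mol above the minimum at the product end of the path. The step has a reaction energy of -36.1 kcal/mol between the minima at the two ends of the path, in electronic energy at B3LYP-D3(BJ)/def2-SVP in the gas phase. On the same geometries the more reliable ωB97M-V/def2-TZVP gives this step a reaction energy of -45.5 kcal/mol.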